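`C/[N:4]=[N+:7](\C)[N-:5]c1ccc(F)cc1.FC(F)(F)[C:2]#[CH:1]`

Notes for later: one step, read from the drawing. On one side is a chain of three nitrogens. N4 carries a methyl group, the central N7 carries a methyl group and the formal plus charge, and N5 carries the formal minus charge and a phenyl ring with a fluorine para to the nitrogen. On the other side is a terminal alkyne: C1 carries its hydrogen and C2 carries the trifluoromethyl group. The whole step as drawn is `C/[N:4]=[N+:7](\C)[N-:5]c1ccc(F)cc1.FC(F)(F)[C:2]#[CH:1]>>C[N:4]1[N:7](C)[N:5](c2ccc(F)cc2)[CH:1]=[C:2]1C(F)(F)F`.

Now the bonds. N4-N7 is drawn double in the reactant and N7-N5 single, so the two ends of the chain are N4 and N5. Both ends reach the alkyne: N4-C2 forms and N5-C1 forms, in the same step. That pairing puts the carbon with the trifluoromethyl group on the nitrogen with the methyl group, and the carbon with the hydrogen on the nitrogen with the aryl ring. So two bonds form and none breaks, and every atom of both reactants ends up in the product. N4-N7 drops to a single bond. C2-C1 is the triple bond of the alkyne on the left and the double bond of the ring on the right.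

The product is a ring of five atoms, running N4, N7, N5, C1, C2 and back to N4. The plus and minus marks are gone there: all three nitrogens are drawn neutral, each with three single bonds. The methyl groups and the aryl ring stay on their nitrogens, and nothing in the phenyl ring or the trifluoromethyl group is touched. At the transition state the reacting atoms form a ring of five atoms.

No structure was relaxed in a solvent: each number there rests on single points at the gas-phase geometries and is set against the gas phase; energies are electronic, at B3LYP-D3(BJ)/def2-SVP, the barrier counted from the complex of the two partners; 0.5 kcal/mol or less counts as about the same. In the calculation the step has a barrier of 15.9 kcal/mol in the gas phase. For acetonitrile, the conductor-like model raises the barrier by 0.7 kcal/mol; SMD raises it by 0.5 kcal/mol: the second counts as about the same as in the gas phase. For toluene, the conductor-like model raises the barrier by 0.4 kcal/mol; SMD lowers it by 0.1 kcal/mol: both count as about the same as in the gas phase. Acetonitrile and toluene leave the barrier about where the other does, 0.3 kcal/mol apart, both in the conductor-like model. By charge is meant the IAO charge. The labelled atoms are N4, N7 and N5 of the nitrogen chain and C1 and C2 of the alkyne: at them N4-C2 and N5-C1 form, N4-N7 drops to a single bond and C2-C1 drops to a double bond. Signs aside, the labelled atoms bear 0.22 e less charge at the transition state than at the reactant end of the path. In every 100 steps computed alike whose labelled atoms bear over 0.10 e less charge, signs aside, at the transition state, acetonitrile in the conductor-like model lowers the barrier in 31, raises it in 33 and leaves it about the same in 36: this step belongs to the 33 with the higher barrier; in SMD acetonitrile leaves this step's barrier about the same.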